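`C[Se@:5]([C@@H:8](C#N)[CH3:9])=[O:2]`

Look at the ring of five atoms in which the bonds change at the saddle point: Se5, O2, H9, C9 and C8, taken from the reaction `C[Se@:5]([C@@H:8](C#N)[CH3:9])=[O:2]>>N#C[CH:8]=[CH2:9].C[Se:5][OH:2]`. What do you have on the left? The reactant is `[CH3:9][C@H:8](C#N)[Se@@:5](C)=[O:2]`: one selenium atom, Se5, bearing a methyl group, a double bond to the oxygen O2, and a bond to the carbon C8. C8 carries one hydrogen, a cyano group and C9, and C9 is a methyl carbon with three hydrogens, one of them H9. What do you have on the right? Two molecules, `C=CC#N` and `C[Se]O`. So one molecule comes apart into two, and you can now walk round the five atoms bond by bond.

Start at the oxygen. On the left O2 has a double bond and no hydrogen; on the right it holds H9 and a single bond to Se5. So H9-O2 forms and Se5-O2 drops to a single bond. Where does H9 come from? It comes from C9, so H9-C9 breaks. That leaves C9 with two hydrogens, and in the drawn product C9-C8 rises to a double bond. Which bond does C8 give up to take this on? C8-Se5 breaks, and the selenium leaves with its methyl group and its oxygen. Now count: two bonds break, one forms, and two change order, all in the same step. The cyano group, the hydrogen on C8 and the methyl group on selenium stay as drawn. What remains on the carbon side is C9 as a methylene end and C8 bearing the cyano group.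

How high is the barrier to all of this? Each number in a solvent rests on single points at the gas-phase geometries, in electronic energy at B3LYP-D3(BJ)/def2-SVP, and is set against the gas phase; the barrier is counted from the minimum at the reactant end of the path; up to 0.5 kcal/mol counts as about the same. For this step the calculation finds a barrier of 16.1 kcal/mol in the gas phase. In acetonitrile the conductor-like model raises the barrier by 1.4 kcal/mol and SMD raises it by 1.2 kcal/mol. In toluene the conductor-like model raises the barrier by 0.8 kcal/mol and SMD raises it by 0.5 kcal/mol: the second counts as about the same as in the gas phase. Of the two solvents in the conductor-like model, acetonitrile gives the higher barrier, by 0.6 kcal/mol. Charges are IAO charges. The named atoms are the selenium Se5, its oxygen O2, the hydrogen H9, the methyl carbon C9 and the carbon C8 that bears the cyano group; at them H9-O2 forms, H9-C9 and C8-Se5 break, C9-C8 rises to a double bond and Se5-O2 drops to a single bond. At the transition state the named atoms bear 0.54 e less charge, signs aside, than at the reactant end of the path. Of every 100 steps computed alike whose named atoms bear over 0.10 e less charge, signs aside, at the transition state, acetonitrile in the conductor-like model lowers the barrier in 31, leaves it about the same in 35 and raises it in 34: this step is one of the 34 with the higher barrier; in SMD acetonitrile raises this step's barrier. For steps of this kind the more reliable ωB97M-V/def2-TZVP puts the gas-phase barrier about 8 kcal/mol higher than B3LYP-D3(BJ)/def2-SVP does, which would make it about 24 kcal/mol for this step.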